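A: In `C[C@@:6]1(c2cccc([N+](=O)[O-])c2)[CH2:8][C:3](=O)[O:5]1>>C[C:6](c1cccc([N+](=O)[O-])c1)=[CH2:8].O=[C:3]=[O:5]` the bonds to settle are these: C8-C3 breaks, C6-O5 breaks, C8-C6 rises to a double bond and O5-C3 rises to a double bond.

B: Does any bond form between atoms that start apart?

A: None does. C8 and C6 are neighbours in the reactant, and so are O5 and C3. Each pair holds a single bond as drawn on the left and a double bond as drawn on the right.

B: Take me round the ring, then.

A: The reactant `C[C@@:6]1(c2cccc([N+](=O)[O-])c2)[CH2:8][C:3](=O)[O:5]1` has a ring of four atoms. C6 carries a methyl group and a phenyl ring with a nitro group in the meta position, and it is bonded to O5 and to C8. C8 is a methylene carbon, bonded to C3. C3 is bonded to O5 and carries a carbonyl oxygen.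

B: Where does each atom end up?

A: With C8-C3 and C6-O5 broken, the ring is gone and two molecules stand apart. C3 departs with O5 and the carbonyl oxygen as `O=C=O`. C6 and C8 remain with the methyl group and the aryl ring as `C=C(C)c1cccc([N+](=O)[O-])c1`.

B: Does the aryl ring take part in the bond changes?

A: None of its bonds changes as drawn. It stays attached to C6, and the nitro group stays on it. C8 keeps its two hydrogens, so no hydrogen moves in this step.

B: What becomes of C6 as a centre?

A: C6 bears four different groups in the reactant, so it is a stereocentre. In `[CH2:8]=[C:6](C)c1cccc([N+](=O)[O-])c1` it is an alkene carbon, double-bonded to C8, and the stereocentre is gone.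

B: How high is the barrier for this step?

A: No structure was relaxed in a solvent: each number there rests on single points at the gas-phase geometries and is set against the gas phase; energies are electronic, at B3LYP-D3(BJ)/def2-SVP, the barrier counted from the minimum at the reactant end of the path; 0.5 kcal/mol or less counts as about the same. The calculation finds a barrier of 32.4 kcal/mol in the gas phase.

B: With the conductor-like model, acetonitrile lowers the barrier by 5.6 kcal/mol; toluene lowers it by 2.9 kcal/mol.

A: With SMD, acetonitrile lowers the barrier by 5.4 kcal/mol; toluene lowers it by 2.6 kcal/mol.

B: Which of the two continuum models is used, the conductor-like one or SMD, moves the barrier by no more than 0.5 kcal/mol for either solvent.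

A: Charges are IAO charges. The labelled atoms are C6, C8, C3 and O5 as drawn: C8-C3 and C6-O5 break, and C8-C6 and O5-C3 rise to double bonds. Signs aside, the labelled atoms bear 0.24 e more charge at the transition state than at the reactant end of the path.

B: In every 100 of the 2,962 steps computed alike whose labelled atoms bear over 0.10 e more charge, signs aside, at the transition state, acetonitrile in the conductor-like model lowers the barrier in 71, raises it in 9 and leaves it about the same in 20: this step belongs to the 71 with the lower barrier; in SMD acetonitrile lowers this step's barrier.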